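Read from the drawn reactant `N/[C:6]([C:9](=O)[CH2:3]O)=[CH:1]/O`, the atoms that matter carry these groups. C6 bears an amino group and is double-bonded to C1, which carries a hydroxyl group and one hydrogen. C6 is also joined to the carbonyl carbon C9, and C9 holds the hydroxymethyl carbon C3. In the product `N[C:6](=[C:9]=O)[C@H:1](O)[CH2:3]O` the hydroxymethyl group has left the carbonyl carbon and sits on C1, which is now a stereocentre with four single bonds, and C9 stands between C6 and oxygen with a double bond to each.

The bookkeeping is short. C3-C1 forms and C3-C9 breaks. C9-C6 rises to a double bond, and C6-C1 drops to a single bond. The migrating carbon passes across the chain C9, C6, C1, so at the saddle point the reacting atoms form a ring of four atoms: C3, C9, C6 and C1.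

The saddle point and the minima on both sides were optimised at B3LYP-D3(BJ)/def2-SVP in the gas phase; each other level treated below is a single point on those structures. Two questions are open for this one case. How high is the barrier for carrying a carbon group across such a ring? And how does that number differ among the levels applied to this saddle point? A word on convention comes before the energies: unless something else is named, an energy here is an electronic energy at B3LYP-D3(BJ)/def2-SVP in the gas phase, and a barrier is counted from the minimum at the reactant end of the path.

At the geometry's own level the calculation yields a barrier of 80.2 kcal/mol in electronic energy above the minimum at the reactant end of the path at B3LYP-D3(BJ)/def2-SVP in the gas phase. The single point with the same basis set has a barrier of 80.5 kcal/mol in electronic energy above the minimum at the reactant end of the path at B3LYP/def2-SVP//B3LYP-D3(BJ)/def2-SVP in the gas phase. Of the two levels with the other basis set, one gives a barrier of 82.0 kcal/mol in electronic energy above the minimum at the reactant end of the path at M06-2X/def2-TZVP//B3LYP-D3(BJ)/def2-SVP in the gas phase. The remaining level returns a barrier of 81.2 kcal/mol in electronic energy above the minimum at the reactant end of the path at ωB97M-V/def2-TZVP//B3LYP-D3(BJ)/def2-SVP in the gas phase.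

What separates the two end minima is a distinct quantity. The geometry's own level finds a reaction energy of 21.0 kcal/mol in electronic energy between the minima at the two ends of the path at B3LYP-D3(BJ)/def2-SVP in the gas phase. Next comes a reaction energy of 21.0 kcal/mol in electronic energy between the minima at the two ends of the path at B3LYP/def2-SVP//B3LYP-D3(BJ)/def2-SVP in the gas phase. The third entry is a reaction energy of 15.1 kcal/mol in electronic energy between the minima at the two ends of the path at M06-2X/def2-TZVP//B3LYP-D3(BJ)/def2-SVP in the gas phase. The fourth is a reaction energy of 15.7 kcal/mol in electronic energy between the minima at the two ends of the path at ωB97M-V/def2-TZVP//B3LYP-D3(BJ)/def2-SVP in the gas phase.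

The shifts in the barrier are taken in the same order of levels. Set against B3LYP-D3(BJ)/def2-SVP, B3LYP/def2-SVP//B3LYP-D3(BJ)/def2-SVP moves the barrier, counted from the minimum at the reactant end of the path, by 0.4 kcal/mol, which counts as about the same, both in electronic energy in the gas phase. Set against B3LYP-D3(BJ)/def2-SVP, M06-2X/def2-TZVP//B3LYP-D3(BJ)/def2-SVP raises the barrier, counted from the minimum at the reactant end of the path, by 1.8 kcal/mol, both in electronic energy in the gas phase. Set against B3LYP-D3(BJ)/def2-SVP, ωB97M-V/def2-TZVP//B3LYP-D3(BJ)/def2-SVP moves the barrier, counted from the minimum at the reactant end of the path, by 1.0 kcal/mol, which counts as about the same, both in electronic energy in the gas phase.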